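`CO[c:3]1o[cH:8][cH:4][cH:9]1.CC(=O)OC[CH:6]=[O:2]`

Across four members that differ only in the group on C3, which quantity changes along with the barrier?

The ring in which the bonds change holds six atoms, C3, C9, C4, C8, C6 and O2, and the methoxy member shows it as drawn: `CO[c:3]1o[cH:8][cH:4][cH:9]1.CC(=O)OC[CH:6]=[O:2]>>CO[C@@:3]12O[C@@H:8]([CH:4]=[CH:9]1)[C@@H:6](COC(C)=O)[O:2]2`. Two bonds form, C8-C6 and C3-O2, and these two close that ring. The reactant `CO[c:3]1[cH:9][cH:4][cH:8]o1` has a five-membered ring, with C3 and C8 both bonded to the ring oxygen. Read along the carbons of that ring, C3 is joined to C9 by a double bond, C9 to C4 by a single bond and C4 to C8 by a double bond. The second reactant is the aldehyde `CC(=O)OC[CH:6]=[O:2]`, the same molecule in all four members. C6 is the carbon of its aldehyde group, O2 is the oxygen of that group, and C6 also bears the acetoxymethyl group.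

As the new ring closes, C6-O2 drops to a single bond. C9-C3 and C8-C4 each drop to a single bond as well, and C4-C9 rises to a double bond. The drawn product is `CO[C@:3]12[CH:9]=[CH:4][C@H:8](O1)[C@@H:6](COC(C)=O)[O:2]2`. The ring oxygen stays bonded to C3 and to C8, and C3 now has four single bonds: to the ring oxygen, to O2, to C9 and to its group.

What differs sits at one atom. The methoxy member has an oxygen on C3, and that oxygen bears a methyl group. In the methylthio member `CS[c:3]1[cH:9][cH:4][cH:8]o1` a sulfur stands in that place, and it also bears a methyl group. In the chloro member `Cl[c:3]1[cH:9][cH:4][cH:8]o1` and the bromo member `Br[c:3]1[cH:9][cH:4][cH:8]o1` a single halogen atom stands directly on C3. As drawn, the series falls into two pairs: two groups joined to C3 through an atom that carries a methyl group, and two halogens. In each case the varied group sits directly on a reacting atom, at one end of the new C3-O2 bond. C8, the other ring carbon next to the ring oxygen, bears a hydrogen in all four members. The size of the ring at the reacting atoms, the atoms that take up the new bonds and the place of the group are shared by the whole series.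

Two questions stay open. How high is each barrier, and what moves with it from member to member?

For the energies that come next, the setting, unless another is named: electronic energy, ωB97M-V/def2-TZVP//B3LYP-D3(BJ)/def2-SVP, the gas phase, with a barrier measured from the separated molecules. In the calculation, in rising order of the barrier in electronic energy above the separated molecules at ωB97M-V/def2-TZVP//B3LYP-D3(BJ)/def2-SVP in the gas phase: the methoxy member, 12.0 kcal/mol; the methylthio member, 17.9 kcal/mol; the chloro member, 21.0 kcal/mol, and the bromo member, 21.7 kcal/mol, about the same. The four computed values cover a range of 9.7 kcal/mol between the lowest and the highest value of the barrier in electronic energy above the separated molecules at ωB97M-V/def2-TZVP//B3LYP-D3(BJ)/def2-SVP in the gas phase in the series.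

Does the reaction energy differ from member to member as well? The calculation arrives at a reaction energy of -8.5 kcal/mol in electronic energy between the separate, relaxed molecules of the two sides at ωB97M-V/def2-TZVP//B3LYP-D3(BJ)/def2-SVP in the gas phase for the methoxy member. Next stands a reaction energy of -2.7 kcal/mol in electronic energy between the separate, relaxed molecules of the two sides at ωB97M-V/def2-TZVP//B3LYP-D3(BJ)/def2-SVP in the gas phase for the bromo member. Then comes a reaction energy of -3.4 kcal/mol in electronic energy between the separate, relaxed molecules of the two sides at ωB97M-V/def2-TZVP//B3LYP-D3(BJ)/def2-SVP in the gas phase for the chloro member. The fourth entry is a reaction energy of -1.7 kcal/mol in electronic energy between the separate, relaxed molecules of the two sides at ωB97M-V/def2-TZVP//B3LYP-D3(BJ)/def2-SVP in the gas phase for the methylthio member.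

From here on the questions concern the transition state itself. In what follows, by bond order is meant the Wiberg bond order in the IAO basis, by charge the IAO charge, at B3LYP-D3(BJ)/def2-SVP. As for its place on the path, the transition state is central in all four members. How far have the two new bonds come there? The two forming bonds have made 45% of their change in bond order on average at the transition state of the methoxy member, and the two forming bonds have made 50% of their change in bond order on average at the transition state of the bromo member. The two forming bonds have made 49% of their change in bond order on average at the transition state of the chloro member, and the two forming bonds have made 52% of their change in bond order on average at the transition state of the methylthio member.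

Which of the two new bonds has come further in each member? C8-C6 is further along than C3-O2 at the transition state of the methoxy member, and at the transition state of the bromo member, C8-C6 is further along than C3-O2. Likewise, at the transition state of the chloro member, C8-C6 is further along than C3-O2, and at the transition state of the methylthio member, C3-O2 is less advanced than C8-C6. How evenly do the two bonds change? In the optimised structures, in rising order of the synchronicity at the transition state: the methoxy member, 0.55; the methylthio member, 0.62; the bromo member, 0.71, and the chloro member, 0.71, about the same.

Now the charges, atom by atom. What do the two carbons of the new C8-C6 bond carry? The calculation places 0.02 e on C8 at the transition state of the methoxy member and 0.14 e on C6. Next come 0.03 e on C8 at the transition state of the bromo member and 0.13 e on C6. Then stand 0.03 e on C8 at the transition state of the chloro member and 0.13 e on C6. The fourth pair is 0.04 e on C8 at the transition state of the methylthio member and 0.13 e on C6.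

C3 is the atom that carries the varied group, and its charge comes next. In rising order of the charge on C3 at the transition state: the methylthio member, 0.18 e; the bromo member, 0.22 e; the chloro member, 0.27 e; the methoxy member, 0.49 e. Does the barrier go along with the charge on C3? Among the four members, in three of the five pairs that differ in both, the lower barrier in electronic energy above the separated molecules at ωB97M-V/def2-TZVP//B3LYP-D3(BJ)/def2-SVP in the gas phase goes with the more positive charge on C3 at the transition state, in the other two with the less positive: the two do not go one way together. The next atom is O2, the aldehyde oxygen that takes up the new bond to C3. In rising order of the charge on O2 at the transition state: the methoxy member, -0.57 e, and the methylthio member, -0.56 e, about the same; the chloro member, -0.51 e, and the bromo member, -0.50 e, about the same. Does the barrier go along with the charge on O2? Among the four members, in every pair that differs in both, the lower barrier in electronic energy above the separated molecules at ωB97M-V/def2-TZVP//B3LYP-D3(BJ)/def2-SVP in the gas phase goes with the more negative charge on O2 at the transition state; in one further pair the barrier differs though that charge does not.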